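`CC[C:7](C)=[N+:8]=[N-:5].CC[C:9]#[CH:6]`

Start with the bonds: what has to be made and what has to be broken at C7-C9, N5-C6, C7-N8 and C9-C6 in `CC[C:7](C)=[N+:8]=[N-:5].CC[C:9]#[CH:6]>>CC[C@@:7]1(C)[N:8]=[N:5][CH:6]=[C:9]1CC`?

The step drawn here, read from left to right, is a 1,3-dipolar cycloaddition of a diazo compound to an alkyne.

What is the left-hand molecule? `CC[C:7](C)=[N+:8]=[N-:5]` is the diazo compound: a chain of three atoms, C7, N8 and N5, joined by two double bonds as drawn. N8 carries the formal plus charge, and N5, at the end of the chain, carries the formal minus charge. C7 bears a methyl group and an ethyl group and has no hydrogen. And the right-hand molecule? `CC[C:9]#[CH:6]` is a terminal alkyne, with a triple bond between C9 and C6. C9 bears an ethyl group, and C6 bears one hydrogen.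

What do you write down for the bonds? Two bonds form: C7-C9, from the carbon end of the diazo compound to the inner alkyne carbon, and N5-C6, from the nitrogen end to the terminal alkyne carbon. C7-N8 drops to a single bond. C9-C6 drops from a triple to a double bond. Look at N8 and N5 as well: you see them joined by a double bond on both sides of the arrow. Does any pair of atoms come apart? No: every atom joined in the reactants stays joined in the product. At the transition state the reacting atoms C7, N8, N5, C6 and C9 form a ring of five atoms.

What is new in `CC[C:9]1=[CH:6][N:5]=[N:8][C@:7]1(C)CC`? A closed ring runs through C7, N8, N5, C6 and C9, and it carries no formal charges. C7 now bears the methyl group, the ethyl group, N8 and C9, and it is a stereocentre drawn with one configuration. C9 and C6, with their ethyl group and hydrogen, share the carbon-carbon double bond of the ring.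

Counted from the separated molecules; in this class two molecules meet at the saddle point; all at B3LYP-D3(BJ)/def2-SVP in the gas phase, the geometries and harmonic frequencies too. Zero-point energy is what a molecule's vibrations keep at absolute zero; a barrier takes in its change from starting point to saddle point. A correction of +1.0 kcal/mol leads from 11.1 kcal/mol in electronic energy to 12.1 kcal/mol with zero-point energy. 227 reactions of the class are counted: their median correction is +0.8 kcal/mol, and four of five run from +0.5 kcal/mol to +1.2 kcal/mol. What to try on a further reaction of the class: add 0.8 kcal/mol, allow a margin of 0.4 kcal/mol; at least four cases in five stayed inside that. Here: 11.1 kcal/mol plus 0.8 kcal/mol makes 11.9 kcal/mol, against 12.1 kcal/mol computed: 0.2 kcal/mol apart, inside the margin.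

How often such an estimate holds was counted on some computed cases of the class; for further cases it may hold less often.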